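How do these two molecules join, bond by bond, in `C[C:7]#[N+:9][N-:4]c1ccc(C#N)cc1.C[N:5]=[CH2:6]>>C[C:7]1=[N:9][N:4](c2ccc(C#N)cc2)[CH2:6][N:5]1C`?

Let us begin with what the drawing itself tells us. Partner A is `C[C:7]#[N+:9][N-:4]c1ccc(C#N)cc1`, which bears N4, C7 and N9, and partner B is `[CH2:6]=[N:5]C`, which bears N5 and C6. In partner A, C7 carries a methyl group, N4 carries a benzene ring with a cyano group on it, and N9 between them is bonded to those two atoms alone. N9 bears the formal positive charge and N4 the formal negative one. In partner B, N5 carries a methyl group, and C6 is a bare methylene end.

The step drawn here, read from left to right, is a 1,3-dipolar cycloaddition of a nitrile imine to an imine.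

Two bonds form: C7-N5 and N4-C6. The product is drawn with a five-membered ring. On the way, N5-C6 drops to a single bond and C7-N9 drops to a double bond.

That leaves several things open. How far apart are the atoms of each new bond at the saddle point? Which partner gives up electrons? What does bending each partner cost, and how high is the barrier?

Take the geometry first. The optimised transition state, with a single imaginary frequency of 282i cm-1, has C7-N5 at 2.10 Å and N4-C6 at 2.62 Å at the transition state. The closed ring has C7-N5 at 1.39 Å at the product end of the path and N4-C6 at 1.45 Å.

Charges are IAO charges and bond orders are Wiberg bond orders in the IAO basis, at B3LYP-D3(BJ)/def2-SVP. How far has each new bond come? C7-N5 has made 24% of its change in bond order at the transition state, and N4-C6 has made 11% of its change in bond order. Along the path N4-C6 lags behind C7-N5. The bonds already present in the partners show a C7-N9 bond order of 2.13 at the transition state, an N5-C6 bond order of 1.82 and an N9-N4 bond order of 1.30.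

Is there a resting point on the way? The path runs in two stages through a single transition state, with no minimum between them. And where between the two ends does the saddle point lie? The saddle point is early.

Now the electrons. Partner B has given up 0.09 e of charge at the transition state, and partner A has taken up 0.09 e of charge at the transition state. And the frontier orbitals? The gap from the HOMO of partner A to the LUMO of partner B at B3LYP-D3(BJ)/def2-SVP, 5.5 eV, and the gap from the HOMO of partner B to the LUMO of partner A at B3LYP-D3(BJ)/def2-SVP, 5.4 eV, are about the same.

Energies come next. The level is PBE0-D3(BJ)/def2-TZVP//B3LYP-D3(BJ)/def2-SVP in the gas phase, the energies are given in electronic energy and a barrier is counted from the complex of the two partners, unless something else is named. What does it cost to bend each partner into its shape at the saddle point? The electronic distortion energy of partner B at B3LYP-D3(BJ)/def2-SVP in the gas phase, 0.4 kcal/mol, is smaller than that of partner A, 10.8 kcal/mol. Against that stands an electronic interaction energy of -13.2 kcal/mol between the two distorted partners at the transition state at B3LYP-D3(BJ)/def2-SVP in the gas phase.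

The calculation gives a barrier of 7.0 kcal/mol above the complex of the two partners, in electronic energy at PBE0-D3(BJ)/def2-TZVP//B3LYP-D3(BJ)/def2-SVP in the gas phase. The step ends with a reaction energy that comes to -60.3 kcal/mol between the minima at the two ends of the path, in electronic energy at PBE0-D3(BJ)/def2-TZVP//B3LYP-D3(BJ)/def2-SVP in the gas phase.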